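Study note, one step: `C=[C:5](C/[C:1](O)=[CH:6]\N)[NH:4]C>>C=[C:5]1C[C:1](O)([NH:4]C)[CH:6]1N`.

The forecaster thought of this as a rewiring of an enamine and an enol into a four-membered ring with both nitrogens on adjacent ring carbons. Reading the drawing on my own: C5 carries the methylene end and the nitrogen N4 with its methyl group. One methylene carbon joins C5 to C1. C1 carries the hydroxyl group and is double-bonded to C6, and C6 carries the amino group. In the product, N4 stands on C1 beside the hydroxyl group, and the amino group remains on C6. As drawn, the product holds a four-membered carbon ring with the exocyclic methylene still in place. C5-C6 forms, N4-C1 forms, N4-C5 breaks, and C1-C6 drops to a single bond.

The forecaster pictured the nitrogen migrating across the linking methylene while the two alkene units closed the ring. The forecaster reasoned that giving up two conjugated alkenes for a four-membered ring would make the step substantially uphill, but its premise was mistaken: only the C1-C6 double bond is lost, and the alkenes are not conjugated with each other. The forecaster judged that a transition state with nitrogen partly bonded to both C5 and C1 would be geometrically awkward. From those two points the forecaster concluded that the climb should be hard, and it put a figure on that barrier. An uphill step should have a transition state that resembles the product, so the forecaster expected a late one. Both forming bonds should then be advanced but still open. The forecaster expected N4-C1 to be the shorter of the two because the nitrogen migration should lead, and it gave each bond a length.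

Now the calculation, energies to begin with. Energies are given in electronic energy at ωB97M-V/def2-TZVP//B3LYP-D3(BJ)/def2-SVP in the gas phase, unless something else is named, and a barrier is counted from the minimum at the reactant end of the path. The balance of the step comes to a reaction energy of 11.1 kcal/mol in electronic energy between the minima at the two ends of the path at ωB97M-V/def2-TZVP//B3LYP-D3(BJ)/def2-SVP in the gas phase. The climb itself comes out as a barrier of 92.3 kcal/mol in electronic energy above the minimum at the reactant end of the path at ωB97M-V/def2-TZVP//B3LYP-D3(BJ)/def2-SVP in the gas phase. The blind forecast of 42.0 kcal/mol for the barrier in electronic energy above the minimum at the reactant end of the path at ωB97M-V/def2-TZVP//B3LYP-D3(BJ)/def2-SVP in the gas phase lies 50.3 kcal/mol under the calculated value.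

Next, the geometry. The saddle point has a single imaginary frequency of 454i cm-1. Of the stretching of the three forming and breaking bonds in the imaginary mode, C5-C6 makes up 72%. The ring-closing bond shows a C5-C6 distance of 1.99 Å at the transition state and a C5-C6 distance of 1.52 Å at the product end of the path. The blind forecast of 2.15 Å for C5-C6 at the transition state is 0.16 Å longer than the calculated value. The bond from the nitrogen to its new partner shows an N4-C1 distance of 1.57 Å and an N4-C1 distance of 1.44 Å at the product end of the path. The blind forecast of 2.00 Å for N4-C1 at the transition state is 0.43 Å longer than the calculated value. On the departing side, the optimised structures have an N4-C5 distance of 1.38 Å at the reactant end of the path and an N4-C5 distance of 1.60 Å at the transition state.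

Then the electronic side of things. By bond order is meant the Wiberg bond order in the IAO basis, by charge the IAO charge, at B3LYP-D3(BJ)/def2-SVP. The migrating nitrogen appears as N4 with a charge of -0.32 e at the reactant end of the path and N4 with a charge of -0.15 e at the transition state. Its new partner appears as C1 with a charge of 0.14 e at the reactant end of the path and C1 with a charge of 0.32 e at the transition state. For the three bonds that form or break, the saddle point carries a bond order of 0.50 for C5-C6, a bond order of 0.80 for N4-C1 and a bond order of 0.74 for N4-C5. Between the two former alkene carbons there is a bond order of 0.99 for C1-C6.

Last question: how the changes are spread along the path. Along the path the bonds change in one stage, with a synchronicity of 0.79 at the transition state. Along the path C5-C6 lags behind N4-C1, and along the path N4-C5 lags behind N4-C1. C5-C6 has made 51% of its change in bond order at the transition state, N4-C1 has made 78% of its change in bond order, and N4-C5 has made 37% of its change in bond order. The three forming and breaking bonds have made 55% of their change in bond order on average. The blind forecast that the transition state would be late does not hold: the transition state is central.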